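The bonds at stake in `[H]/[N:8]=[C:1](\N)[CH:3]=[C:4]=O>>N[C:1]1=[CH:3][C:4](=O)[NH:8]1` are N8-C4, which has to be made, and C3-C4, C1-C3 and C1-N8, which change in order. By its class are meant the steps of two public data sets, computed anew, that share its pattern of bonds formed, broken and changed in order between the same elements. The reactant `[H]/[N:8]=[C:1](\N)[CH:3]=[C:4]=O` is one open-chain molecule, and the product is one molecule with the same atoms, an isomer of it. The chain runs N8, C1, C3, C4 and ends in the oxygen. C1 is an amidine carbon: it carries an amino group, a double bond to N8 and a single bond to C3. N8 bears one hydrogen and is bonded to nothing else apart from C1. C3 bears one hydrogen and a double bond to C4. C4 bears no hydrogen; it carries two double bonds, one to C3 and one to the oxygen, and this stretch of the chain is a ketene unit. N8 and C4 stand at the two ends of the reacting stretch, linked through C1 and C3, and neither bears a charge as drawn. The step has no bond to break outright, and each hydrogen stays on the atom that holds it in the reactant. The amino group stays on C1 and the oxygen on C4, outside the bonds that change. Closing N8-C4 gives the product `N[C:1]1=[CH:3][C:4](=O)[NH:8]1`, with a new four-membered ring of C1, C3, C4 and N8. C1-N8 drops to a single bond, and N8 now bears C1, C4 and its hydrogen. C1-C3 rises to a double bond, and C1 bears the amino group beside it. C3-C4 drops to a single bond, and C4 is now a carbonyl carbon joined to N8 as in an amide. Electronic energies in the gas phase, barriers from the minimum at the reactant end of the path; both levels on geometries from B3LYP-D3(BJ)/def2-SVP. At B3LYP/def2-SVP this step's barrier is 12.1 kcal/mol, at B3LYP-D3(BJ)/def2-SVP 12.2 kcal/mol: a move by +0.1 kcal/mol. That move has a median of -0.1 kcal/mol in its class (261 steps computed alike) and runs from -0.7 kcal/mol to +0.4 kcal/mol in eight of ten: this step lies inside that span. The class's median move, -0.1 kcal/mol, is small: what counts on a next step of this class computed alike is the allowance: the barrier at B3LYP/def2-SVP with the median added came within 0.6 kcal/mol of the barrier at B3LYP-D3(BJ)/def2-SVP in eight of ten or more of these steps. For this step the sum is 12.0 kcal/mol and the barrier at B3LYP-D3(BJ)/def2-SVP 12.2 kcal/mol: 0.2 kcal/mol apart, within the allowance; without the median added the miss is 0.1 kcal/mol; this step is one of the 261 steps counted.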